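`c1(C)c[c:3](on1)[NH:4][C:2](c1sc(Nc2ccccc2)nc1N)=[O:5]`
`c1c2c(C(=[O:8])N(C2=O)Cc2cc(Cl)c[cH:10][c:6]2[NH:12][C:13]([c:9]2[n:14]cccn2)=[O:11])ccc1`

Start with the neighbours of the moving part. In the first molecule an isoxazole ring carrying a methyl group sits on N4 through C3, and C3 is also bonded to the ring oxygen. A thiazole ring sits on C2 through a carbon that holds sulfur on one side and an amino-bearing carbon on the other, and the far thiazole carbon holds an anilino group. This is compound P: `c1(C)c[c:3](on1)[NH:4][C:2](c1sc(Nc2ccccc2)nc1N)=[O:5]`. In the second molecule a chlorinated benzene ring sits on N12 through C6, and the ring carbon beside C6 holds a methylene linked to the nitrogen of a phthalimide, with O8 as one of its carbonyl oxygens. On C13 sits a pyrimidine ring through C9, the carbon between the ring nitrogens, one of them N14. This is compound Q: `c1c2c(C(=[O:8])N(C2=O)Cc2cc(Cl)c[cH:10][c:6]2[NH:12][C:13]([c:9]2[n:14]cccn2)=[O:11])ccc1`.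

Alike at the moving part: each molecule has a carbonyl carbon bonded to an aromatic ring, and a nitrogen holding one hydrogen and an aromatic ring. The step, each time, is a turn about the carbon-nitrogen bond in an N-aryl amide. What differs there: in compound Q a phthalimide arm hangs beside C6, and N14 is bonded to C9, which is bonded to C13, while in compound P the ring on N4 carries no arm beside C3, and the thiazole offers an amino group on the carbonyl side. Behind both energies and geometries stands OrbMol v2, which is a neural network potential. I follow the same items for both: who stands on the side of the carbonyl oxygen, and what the axis bond does.

Compound P goes first. Before the turn C3 of compound P stands on the side of O5, and after the turn H4 does. What does the axis bond do on the way through? Before the turn C2-N4 of compound P is 1.39 Å, at the transition state 1.46 Å, after the turn 1.40 Å. Barriers start from the starting form, in gas-phase electronic energy. The turn takes a climb of 10.0 kcal/mol to the saddle point for compound P. Each barrier comes from one starting conformer only. The step of compound P ends 3.7 kcal/mol above its start. A word on what stands behind these numbers. The potential aims to copy ωB97M-V with def2-TZVPD.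

On to compound Q, where the phthalimide and the pyrimidine add atoms to watch. The side of O11 of compound Q is held by C6 before the turn and by H12 after the turn. Follow the turn atom by atom. Before the turn the torsion O11-C13-N12-H12 of compound Q is about 175°, at the saddle point 59°, after the turn about -10°. Before the turn the torsion angle O11-C13-N12-C6 of compound Q is about 0°, at the saddle point -67°, after the turn about 175°. At the transition state C6 and H12 of compound Q straddle the carbonyl plane and lean toward O11. C13-N12 of compound Q moves from 1.36 Å through 1.44 Å at the saddle point to 1.37 Å. What happens at N12 itself? Before the turn the total of the bond angles around N12 of compound Q is 360°, at the transition state about 335°, after the turn 360°. And the other bonds on the carbonyl carbon? C13-O11 of compound Q reads 1.20 Å at the saddle, against 1.21 Å before the turn and 1.21 Å after the turn. Before the turn C13-C9 of compound Q is 1.52 Å, at the transition state 1.51 Å, after the turn 1.52 Å. Where does H12 sit relative to its partners on either end of the molecule? H12···N14 of compound Q is 2.2 Å before the turn, 3.6 Å at the saddle and 4.3 Å after the turn. At the saddle point the contact H12···O8 of compound Q comes to 2.1 Å; it is 3.0 Å before the turn and 2.4 Å after the turn. Other axes join in. The tilt about N12-C6, counted from flat, of compound Q goes from about 75° before the turn to about 65° in the transition state and to about 60° after the turn. A turn about C13-C9 of compound Q comes with the motion. The energy comes last: the turn costs a climb of 17.7 kcal/mol to the saddle point for compound Q. End minus start of compound Q is 0.7 kcal/mol, too little to call one the lower.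

Side by side, the barriers read like this. From compound P to compound Q the barrier goes up by 7.7 kcal/mol. Keep in mind what is being compared: a thiazole with an isoxazole on one amide, a pyrimidine with a phthalimide arm on the other. The molecules differ in more than the groups next to the axis. Last note on coverage. One way over the top was found in each molecule, and others may exist.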